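Which bonds are new in the step `Fc1ccc([N:3]=[N+:9]=[N-:5])cc1.Br[C:1]#[CH:7]>>Fc1ccc(-[n:3]2[n:9][n:5][c:1](Br)[cH:7]2)cc1`, between which labelled atoms, and which are gone?

On the left, N3 is the azide nitrogen that carries the fluorophenyl ring, with fluorine on the ring carbon opposite; the azide chain runs N3, N9, N5, with a formal positive charge on N9 and a formal negative charge on N5. The other molecule is bromoacetylene: C1 bears the bromine, C7 bears one hydrogen, and the two carbons share a triple bond. The step drawn here, read from left to right, is a 1,3-dipolar cycloaddition of an azide to an alkyne.

On the right stands a single neutral molecule, an aryl triazole. Its ring is five-membered and consists of three nitrogens and two carbons. N3-C7 is one new bond, joining the aryl-bearing nitrogen to the hydrogen-bearing carbon; N5-C1 is the other new bond, joining the end of the azide chain to the bromine-bearing carbon. No bond is gone on the product side. N3-N9 and N9-N5, drawn double in the azide, are ring bonds of the triazole. C7-C1, a triple bond in the alkyne, is a ring bond of the triazole as well.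

One set of geometries, optimised at B3LYP-D3(BJ)/def2-SVP, serves both levels; the energies are electronic, in the gas phase; a reaction energy is the difference between the separate, relaxed molecules of the two sides. For this step the calculation gives a reaction energy of -71.5 kcal/mol at M06-2X/def2-TZVP and of -75.5 kcal/mol at ωB97M-V/def2-TZVP: a shift of -4.0 kcal/mol. Over 427 counted steps of this class, the shift has a median of -3.5 kcal/mol, eight of ten from -4.5 kcal/mol to -3.1 kcal/mol; this step, one of those counted, lies inside that span. With a further step of this class in hand, the class's rule gives that step's reaction energy at ωB97M-V/def2-TZVP as the one at M06-2X/def2-TZVP less 3.5 kcal/mol, give or take 1.0 kcal/mol, as far as that span reaches from the median; what the margin covers is the shift's spread among the counted steps, not the error of either level. On this step: -71.5 kcal/mol less 3.5 kcal/mol gives -75.0 kcal/mol; the value computed at ωB97M-V/def2-TZVP is -75.5 kcal/mol; the difference, 0.5 kcal/mol, is inside the margin.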